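`COC(=O)C[C:2](=[O:1])[CH2:4][SiH3:3]`

The carbonyl carbon C2 carries O1 as its double-bonded oxygen. One neighbour of C2 is a methylene that leads on to a methyl ester group. The other neighbour is C4, a methylene end that bears the silyl group with Si3 and its three hydrogens. The ester group stands one methylene away from C2 and holds none of the labelled atoms. The step as drawn is `COC(=O)C[C:2](=[O:1])[CH2:4][SiH3:3]>>COC(=O)C[C:2]([O:1][SiH3:3])=[CH2:4]`. The step drawn here, read from left to right, is a 1,3-shift of a silyl group from carbon to oxygen.

The two sides of the drawing settle which bonds must change. Si3-O1 forms and Si3-C4 breaks. C2-O1 drops to a single bond, and C4-C2 rises to a double bond.

What should happen on the way from one side to the other? The forecaster reasoned that silicon would tolerate five neighbours, so the path should run in one smooth stage through a single saddle point. It expected the silicon-oxygen and carbon-silicon bonds to change together, with neither clearly leading. The forecaster reasoned that silicon would be pulled off the carbonyl axis and the hydrogens on C4 would flatten, and it guessed a barrier from that picture. The forecaster judged that trading a carbon-silicon bond for a stronger silicon-oxygen bond would make the step downhill, and it expected a central transition state.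

For the numbers that come next, unless something else is named, an energy here is an electronic energy at B3LYP-D3(BJ)/def2-SVP in the gas phase and a barrier is counted from the minimum at the reactant end of the path. As for the bonds, by bond order is meant the Wiberg bond order in the IAO basis, by charge the IAO charge.

On the way up, the atoms to watch are Si3, O1 and C4: at 51% of the stretch of the path in which the bonds change, the electronic energy at B3LYP-D3(BJ)/def2-SVP in the gas phase is 33.5 kcal/mol above the minimum at the reactant end of the path, with Si3-O1 at 1.98 Å (bond order 0.37), Si3-C4 at 2.20 Å (0.52).

Where does the transition state lie? The transition state lies at 58% of the stretch of the path in which the bonds change. The blind forecast that the transition state would be central holds: early or late is judged here by the bond orders: on average the two forming and breaking bonds have come 55% of their way at the transition state (early under 40%, late over 60%), which makes it central; the place on the way, in per cent of the stretch, is a second measure.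

How high is the transition state? The calculation gives a barrier of 30.5 kcal/mol at ωB97M-V/def2-TZVP//B3LYP-D3(BJ)/def2-SVP in the gas phase, in electronic energy, above the minimum at the reactant end of the path. Beside it stands a barrier of 34.4 kcal/mol at B3LYP-D3(BJ)/def2-SVP in the gas phase, in electronic energy, above the minimum at the reactant end of the path. The blind forecast of 30.0 kcal/mol for the barrier in electronic energy above the minimum at the reactant end of the path at B3LYP-D3(BJ)/def2-SVP in the gas phase was 4.4 kcal/mol too low.

What of the sequence of Si3-O1 and Si3-C4? Si3-O1 is half changed at 54% of the stretch of the path in which the bonds change, and Si3-C4 is half changed at 56% of that stretch. The blind forecast that the two bonds would change together along the path is left without a verdict here.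

How many stages does the path run in? The forecast that the path would run in one stage holds: the path runs in one stage.

The bond to watch next is Si3-C4: at 96% of the stretch of the path in which the bonds change, the electronic energy at B3LYP-D3(BJ)/def2-SVP in the gas phase is 14.0 kcal/mol above the minimum at the reactant end of the path, with Si3-O1 at 1.75 Å (bond order 0.72), Si3-C4 at 2.62 Å (0.05).

The point at 96% of that stretch is not the path's end: its energy stands 18.0 kcal/mol above the minimum at the product end of the path. The calculation finds a reaction energy of -4.0 kcal/mol at B3LYP-D3(BJ)/def2-SVP in the gas phase, in electronic energy, between the minima at the two ends of the path.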